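Which bonds have to be made and broken in the step `F[C:7]F.C[C:6]1=[CH:4]CCCC1>>C[C@@:6]12CCCC[C@@H:4]1[C:7]2(F)F`, and what stands at the reacting atoms on each side?

The step drawn here, read from left to right, is an addition of a singlet carbene to an alkene (cyclopropanation).

Two bonds have to be made, C7-C6 and C7-C4, and none has to be broken outright; C6-C4 drops to a single bond. On the left stand two molecules. One is difluorocarbene, a neutral carbon with two fluorine atoms and two bonds in all, and that carbon is C7. The other is methylcyclohexene, a six-membered carbon ring with one double bond in it. That double bond is C6-C4. C6 carries the methyl group and a ring methylene; C4 carries one hydrogen and a ring methylene. On the right stands one molecule, a bicyclic compound in which a three-membered ring is fused to a six-membered ring. The new ring is built from C7, C6 and C4, and C6-C4 is the bond shared at the fusion. The product is drawn with a defined configuration at C6 and at C4.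

One set of geometries, optimised at B3LYP-D3(BJ)/def2-SVP, serves both levels; electronic energies in the gas phase are used throughout; by reaction energy is meant the difference between the separate, relaxed molecules of the two sides.

At B3LYP/def2-SVP this step's reaction energy is -49.3 kcal/mol; at B3LYP-D3(BJ)/def2-SVP it is -53.5 kcal/mol; the shift is -4.2 kcal/mol.

Within the class, over 134 counted steps, the same change of level shifts the reaction energy by -4.2 kcal/mol in the median, by -7.1 kcal/mol to -3.4 kcal/mol in eight of ten; this step is among those counted and lies inside that span.

With a further step of this class in hand, take 4.2 kcal/mol off the value at B3LYP/def2-SVP, and the result estimates its reaction energy at B3LYP-D3(BJ)/def2-SVP, usually to within 2.9 kcal/mol, as far as that span reaches from the median; what the margin covers is the shift's spread among the counted steps, not the error of either level.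

On this step -49.3 kcal/mol less 4.2 kcal/mol gives -53.5 kcal/mol, which is the value computed at B3LYP-D3(BJ)/def2-SVP to the tenth.

How often such an estimate holds was counted on some computed cases of the class; for further cases it may hold less often.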